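`C[N-:6][N+:3]#[C:9]C(F)(F)F.Clc1ccccc1C[C:2]#[CH:5]`

A methyl group on N6 and a trifluoromethyl group on C9 stand at the two ends of one reactant, and a methylene link on C2 and a lone hydrogen on C5 stand at the two ends of the other, in `C[N-:6][N+:3]#[C:9]C(F)(F)F.Clc1ccccc1C[C:2]#[CH:5]>>C[n:6]1[n:3][c:9](C(F)(F)F)[cH:5][c:2]1Cc1ccccc1Cl`. As drawn, from left to right, this step is a 1,3-dipolar cycloaddition of a nitrile imine to an alkyne. In the nitrile imine, the atoms N6, N3 and C9 form an open chain, with a formal negative charge on N6, a formal positive charge on N3 and a triple bond between N3 and C9. The alkyne is a terminal one: the methylene link on C2 leads to a benzene ring that bears chlorine on the carbon next to the point of attachment. The product is one neutral molecule, a pyrazole whose five ring atoms are N6, N3, C9, C5 and C2. Two bonds form. C9-C5 joins the carbon bearing the trifluoromethyl group to the carbon bearing the lone hydrogen, and N6-C2 joins the methylated nitrogen to the carbon bearing the methylene link. No bond breaks in the drawing, and every atom of both reactants stands in the product. The formal charges on N6 and N3 are gone from the product. In a drawing of the ring with localised bonds, C9-N3 drops to a double bond, and C5-C2 drops to a double bond. In this class two molecules become one; geometries, harmonic frequencies and energies are all computed at B3LYP-D3(BJ)/def2-SVP in the gas phase; a reaction energy here is the product side's energy less the reactant side's, taken between the separate, relaxed molecules of the two sides; 298.15 K, every species an ideal gas at 1 atm. A correction of +20.6 kcal/mol leads from this step's reaction energy of -119.0 kcal/mol in electronic energy to -98.4 kcal/mol in free energy. By itself the entropy term is +16.1 kcal/mol: of two molecules' translation and rotation only one molecule's is left in the product; the remaining +4.5 kcal/mol of the correction comes from zero-point energy and thermal enthalpy. Taking every class together, over 22,021 computed steps in which two molecules become one, none larger than 28 non-hydrogen atoms, the corrections have their median at +18.1 kcal/mol; +16.1 kcal/mol to +19.7 kcal/mol holds four in five; for a step whose class is not counted, that gives: electronic reaction energy plus 18.1 kcal/mol, margin 2.0 kcal/mol. The margin is too narrow for some kinds of joining, though, whose correction is only about 15 kcal/mol. Counting this class alone, 384 steps give a median correction of +20.0 kcal/mol, four in five between +18.5 kcal/mol and +21.5 kcal/mol; this step's own correction lies inside that range. With the class known, add 20.0 kcal/mol to a further step's electronic reaction energy to get the one in free energy, with a margin of 1.5 kcal/mol (how far that range reaches from its median); the margins told here describe the correction's spread, not the reaction energy's accuracy. On this step, by the count of molecules alone, -119.0 kcal/mol plus 18.1 kcal/mol gives -100.9 kcal/mol, 2.5 kcal/mol from the computed -98.4 kcal/mol: outside the count's margin of 2.0 kcal/mol. With the class known, -119.0 kcal/mol plus 20.0 kcal/mol comes to -99.0 kcal/mol, which leaves 0.6 kcal/mol to the computed -98.4 kcal/mol, inside the class's margin of 1.5 kcal/mol; on this step the class's rule is the closer of the two.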